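The step is drawn as `COC(=O)O[C:10](/[CH:11]=[CH:2]\[CH:7]=[CH2:8])=[CH:4]/[CH:9]=[CH2:3]>>COC(=O)O[C:10]1=[CH:11]/[CH:2]=[CH:7]\[CH2:8][CH2:3]/[CH:9]=[CH:4]\1`. The two carbons that must join, C8 and C3, are the methylene ends of the open chain. Their neighbours, C7 and C9, each carry one hydrogen and no other group. The one substituent on the chain is the methyl carbonate group, attached through its oxygen to the interior carbon C10. C10 is bonded to C11 and C4, so the group stands neither on C8 or C3 nor on an atom next to them. The new bond C8-C3 closes an eight-membered ring. In the drawing, C7-C2, C11-C10 and C4-C9 each rise to a double bond, while C8-C7, C2-C11, C10-C4 and C9-C3 each drop to a single bond.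

As drawn, from left to right, this step is an 8 pi electrocyclic ring closure of an octatetraene. The barrier is counted from the lowest conformer of the tetraene; the reactant end of the computed path is a coiled form of the chain that lies above that conformer, so a height counted from that end is smaller and is not the barrier of the reaction.

The saddle point and the minima on both sides were optimised at B3LYP-D3(BJ)/def2-SVP in the gas phase, and each further level in this discussion is a single point on those geometries. Two questions are open. How high is the barrier at the level of the geometries, and what is the energy of the whole step? And how far do these numbers differ from one level to the next?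

Unless something else is named, barriers are counted from the reactant at its lowest located minimum and given in electronic energy, in the gas phase, at B3LYP-D3(BJ)/def2-SVP. For the climb to the saddle point, the calculation arrives at a 12.6 kcal/mol barrier above the reactant at its lowest located minimum, in electronic energy at B3LYP-D3(BJ)/def2-SVP in the gas phase. The step as a whole has a reaction energy that comes to -13.5 kcal/mol between the reactant and the product, each at its lowest located minimum, in electronic energy at B3LYP-D3(BJ)/def2-SVP in the gas phase.

The first single points are those at M06-2X/def2-TZVP. For the saddle point they yield a 15.3 kcal/mol barrier above the reactant at its lowest located minimum, in electronic energy at M06-2X/def2-TZVP//B3LYP-D3(BJ)/def2-SVP in the gas phase. From B3LYP-D3(BJ)/def2-SVP to M06-2X/def2-TZVP//B3LYP-D3(BJ)/def2-SVP the barrier, counted from the reactant at its lowest located minimum, rises by 2.7 kcal/mol; both barriers are in electronic energy in the gas phase. Between the two ends of the step, the same single points give a reaction energy that comes to -15.5 kcal/mol between the reactant and the product, each at its lowest located minimum, in electronic energy at M06-2X/def2-TZVP//B3LYP-D3(BJ)/def2-SVP in the gas phase.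

The second set of single points, at ωB97M-V/def2-TZVP, uses the same basis set with another functional. The saddle point here comes out with a 15.7 kcal/mol barrier above the reactant at its lowest located minimum, in electronic energy at ωB97M-V/def2-TZVP//B3LYP-D3(BJ)/def2-SVP in the gas phase. For the step as a whole, this set has a reaction energy that comes to -17.2 kcal/mol between the reactant and the product, each at its lowest located minimum, in electronic energy at ωB97M-V/def2-TZVP//B3LYP-D3(BJ)/def2-SVP in the gas phase. Measured against the level of the geometries, from B3LYP-D3(BJ)/def2-SVP to ωB97M-V/def2-TZVP//B3LYP-D3(BJ)/def2-SVP the barrier, counted from the reactant at its lowest located minimum, rises by 3.1 kcal/mol; both barriers are in electronic energy in the gas phase.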